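`CS(=O)(=O)[N:6]=[N+:4]=[N-:8].c1cc([C:5]#[CH:7])co1`

The question is what happens to the barrier of this azide-alkyne cycloaddition when the group on N6 is changed from methylsulfonyl to 4-cyanophenyl.

The methylsulfonyl member is drawn as `CS(=O)(=O)[N:6]=[N+:4]=[N-:8].c1cc([C:5]#[CH:7])co1>>CS(=O)(=O)[n:6]1[n:4][n:8][cH:7][c:5]1-c1ccoc1`. The 4-cyanophenyl member starts from `N#Cc1ccc([N:6]=[N+:4]=[N-:8])cc1` and the same alkyne, `c1cc([C:5]#[CH:7])co1`. In both azides the varied group sits directly on N6, an atom that gains a bond. In one member N6 carries the sulfur of the sulfonyl group, and in the other it carries a ring carbon of the aryl group, with the cyano group at the para position of that ring. N4 is the central nitrogen of the azide, and N8 is its terminal nitrogen. The alkyne carries the furan ring on C5 and a hydrogen on C7. Two bonds form, N6-C5 and N8-C7, and the product `CS(=O)(=O)[n:6]1[n:4][n:8][cH:7][c:5]1-c1ccoc1` holds a five-membered ring of N6, N4, N8, C7 and C5.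

The forecaster reasoned that the barrier would depend mainly on how well the azide accepts electron density from the alkyne. It reasoned that a sulfonyl group bound directly to N6 would withdraw electrons much more strongly than a cyanophenyl ring. It expected the aryl azide to lose some conjugation with its ring on the way to the transition state. The sulfonyl group was thought to have little such conjugation to lose. The forecaster concluded that the methylsulfonyl member would have the lower barrier by a definite gap.

Energies are given in electronic energy at ωB97M-V/def2-TZVP//B3LYP-D3(BJ)/def2-SVP in the gas phase and a barrier is counted from the separated molecules, unless something else is named. As to the direction, the blind forecast that the methylsulfonyl member would have the lower barrier does not hold: the barrier in electronic energy above the separated molecules at ωB97M-V/def2-TZVP//B3LYP-D3(BJ)/def2-SVP in the gas phase for the methylsulfonyl member, 20.8 kcal/mol, is higher than that for the 4-cyanophenyl member, 18.6 kcal/mol. The blind forecast of 3.5 kcal/mol for the gap by which the methylsulfonyl member would lie below the other, both barriers taken in electronic energy above the separated molecules at ωB97M-V/def2-TZVP//B3LYP-D3(BJ)/def2-SVP in the gas phase, came out 5.7 kcal/mol too large. Going from the methylsulfonyl member to the 4-cyanophenyl member, the barrier in electronic energy above the separated molecules at ωB97M-V/def2-TZVP//B3LYP-D3(BJ)/def2-SVP in the gas phase of the 4-cyanophenyl member lies 2.2 kcal/mol below that of the methylsulfonyl member.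

The varied group sits on N6. The next lengths to look at are therefore N6-C5 and N8-C7. In the optimised structures, N6-C5 at the transition state of the methylsulfonyl member, 2.32 Å, is longer than N8-C7, 2.04 Å. With the aryl group on N6, N6-C5 at the transition state of the 4-cyanophenyl member, 2.35 Å, is longer than N8-C7, 2.05 Å. By bond order is meant the Wiberg bond order in the IAO basis, at B3LYP-D3(BJ)/def2-SVP. Across the whole set of measures at the saddle point, the two members are about the same in the N6-C5 distance, the N8-C7 distance, the mean share of their change in bond order that the two forming bonds have made and the synchronicity, all at the transition state. As for the position on the path, the transition state is early in both members.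

The step ends at the two products, and the reaction energy in electronic energy between the separate, relaxed molecules of the two sides at ωB97M-V/def2-TZVP//B3LYP-D3(BJ)/def2-SVP in the gas phase for the 4-cyanophenyl member, -70.1 kcal/mol, is lower than that for the methylsulfonyl member, -64.0 kcal/mol. Finally, the barrier in electronic energy above the separated molecules at B3LYP-D3(BJ)/def2-SVP in the gas phase for the methylsulfonyl member, 13.0 kcal/mol, and that for the 4-cyanophenyl member, 12.1 kcal/mol, are about the same.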